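`C[c:7]1[n:9][n:8][cH:1][n:4][n:5]1.CC(=O)N[C:10](C)=[CH2:6]`

Which bonds have to be made here, and which broken? Find C7-C10 and C1-C6 in this drawing: `C[c:7]1[n:9][n:8][cH:1][n:4][n:5]1.CC(=O)N[C:10](C)=[CH2:6]>>CC(=O)N[C@@:10]1(C)[C@:7]2(C)[N:9]=[N:8][C@@H:1]([N:4]=[N:5]2)[CH2:6]1`. As drawn, from left to right, this step is a Diels-Alder reaction of an azine with an alkene. On the product side C7-C10 and C1-C6 are new bonds, and no bond between two atoms of the reactants is gone. What is the azine? It is a six-membered ring of four nitrogens and two carbons, with N9 and N8 between C7 and C1 on one side and N5 and N4 between them on the other. C7 carries a methyl group and C1 a hydrogen. And the alkene? It is an acetamide whose nitrogen stands on C10; C10 also carries a methyl group, and C6 is a methylene end with two hydrogens. What do you get on the right? C7 and C1 are now joined by three bridges of two atoms each: N9-N8, N5-N4 and C10-C6. You can see that N9-N8 and N5-N4 each rise to a double bond. Meanwhile C7-N9, C7-N5, N4-C1 and N8-C1 each drop to a single bond, as does C10-C6. Count the neighbours and you find that C7, C1, C10 and C6 each have four single bonds. Electronic energies in the gas phase are used throughout; by reaction energy is meant the difference between the separate, relaxed molecules of the two sides; one set of geometries, optimised at B3LYP-D3(BJ)/def2-SVP, serves both levels. For this step the calculation gives a reaction energy of -6.2 kcal/mol at B3LYP/def2-SVP and of -17.8 kcal/mol at B3LYP-D3(BJ)/def2-SVP; the shift is -11.6 kcal/mol. Among the 586 steps counted for this class, the same change of level shifts the reaction energy by -10.4 kcal/mol in the median, by -12.3 kcal/mol to -8.6 kcal/mol in eight of ten; this step is among those counted and lies inside that span. Given a further step of the class, the estimate of the reaction energy at B3LYP-D3(BJ)/def2-SVP is the value at B3LYP/def2-SVP less 10.4 kcal/mol, usually to within 1.9 kcal/mol, as far as that span reaches from the median; that margin is on the change of level alone. For this step the rule yields -6.2 kcal/mol less 10.4 kcal/mol, that is -16.6 kcal/mol; the value computed at B3LYP-D3(BJ)/def2-SVP is -17.8 kcal/mol, a gap of 1.2 kcal/mol, inside the margin.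

How often such an estimate holds was counted on some computed cases of the class; for further cases it may hold less often.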